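`CC(=O)[N:9]=[S@@:6](C(F)(F)F)[CH2:1][CH:3]=[CH2:4]`

Consider the sulfur atom S6 as drawn. It carries a trifluoromethyl group, an allyl chain joined through its methylene end C1, and a double bond to the nitrogen N9, which in turn holds an acetyl group. The chain runs from C1 through C3 to the terminal carbon C4, with its drawn double bond between C3 and C4. The reaction reads `CC(=O)[N:9]=[S@@:6](C(F)(F)F)[CH2:1][CH:3]=[CH2:4]>>CC(=O)[N:9]([CH2:4][CH:3]=[CH2:1])[S:6]C(F)(F)F`.

The step drawn here, read from left to right, is a [2,3] rearrangement of an allyl sulfilimine to an N-allyl sulfenamide.

Comparing the two sides, C4-N9 forms and C1-S6 breaks. C3-C1 rises to a double bond, and C4-C3 and S6-N9 each drop to a single bond. The trifluoromethyl group stays on S6, and the acetyl group stays on N9.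

The saddle point and the minima on both sides were optimised at B3LYP-D3(BJ)/def2-SVP in the gas phase; every other level discussed in this case is a single point on those geometries. Two questions are open. How high is the barrier to this step at each level, and what separates each value from the one at the level of the geometry?

What follows is electronic energy at B3LYP-D3(BJ)/def2-SVP in the gas phase wherever nothing else is named, with each barrier counted from the reactant at its lowest located minimum. For the optimised saddle point itself, the calculation finds a barrier of 7.4 kcal/mol in electronic energy above the reactant at its lowest located minimum at B3LYP-D3(BJ)/def2-SVP in the gas phase. Among the single points, the same structure carries a barrier of 12.9 kcal/mol in electronic energy above the reactant at its lowest located minimum at M06-2X/6-311+G(d,p)//B3LYP-D3(BJ)/def2-SVP in the gas phase. With the same basis set, it shows a barrier of 14.0 kcal/mol in electronic energy above the reactant at its lowest located minimum at ωB97X-D/6-311+G(d,p)//B3LYP-D3(BJ)/def2-SVP in the gas phase. The remaining level, on a different basis set, assigns a barrier of 14.8 kcal/mol in electronic energy above the reactant at its lowest located minimum at PBE0-D3(BJ)/def2-TZVP//B3LYP-D3(BJ)/def2-SVP in the gas phase.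

What of the two ends of the step? The balance between them is a reaction energy in electronic energy between the separate, relaxed molecules of the two sides at B3LYP-D3(BJ)/def2-SVP in the gas phase that comes to -36.9 kcal/mol. The two single points on the shared basis set return a reaction energy in electronic energy between the separate, relaxed molecules of the two sides at M06-2X/6-311+G(d,p)//B3LYP-D3(BJ)/def2-SVP in the gas phase that comes to -35.8 kcal/mol and a reaction energy in electronic energy between the separate, relaxed molecules of the two sides at ωB97X-D/6-311+G(d,p)//B3LYP-D3(BJ)/def2-SVP in the gas phase that comes to -35.1 kcal/mol. The remaining level returns a reaction energy in electronic energy between the separate, relaxed molecules of the two sides at PBE0-D3(BJ)/def2-TZVP//B3LYP-D3(BJ)/def2-SVP in the gas phase that comes to -27.2 kcal/mol.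

That leaves the second question, taken in the same order of levels. Going from B3LYP-D3(BJ)/def2-SVP to M06-2X/6-311+G(d,p)//B3LYP-D3(BJ)/def2-SVP, in electronic energy in the gas phase, raises the barrier, counted from the reactant at its lowest located minimum, by 5.5 kcal/mol. Next, going from B3LYP-D3(BJ)/def2-SVP to ωB97X-D/6-311+G(d,p)//B3LYP-D3(BJ)/def2-SVP, in electronic energy in the gas phase, raises the barrier, counted from the reactant at its lowest located minimum, by 6.6 kcal/mol. Finally, going from B3LYP-D3(BJ)/def2-SVP to PBE0-D3(BJ)/def2-TZVP//B3LYP-D3(BJ)/def2-SVP, in electronic energy in the gas phase, raises the barrier, counted from the reactant at its lowest located minimum, by 7.4 kcal/mol. Outside that comparison, ωB97M-V/def2-TZVP, which benchmarks usually find more accurate, gives this step a barrier of 17.6 kcal/mol and a reaction energy of -29.4 kcal/mol on the same geometries.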